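Groups at the reacting atoms, read off `C[N+:2](C)(C)[N-:4][C:7](=[O:9])[c:1]1ccncc1>>C[N:2](C)C.c1c[c:1]([N:4]=[C:7]=[O:9])ccn1`: on the left, N2 carries three methyl groups and a formal positive charge, and N4 next to it carries a formal negative charge and the carbonyl carbon C7. As drawn, from left to right, this step is a Curtius-type rearrangement of an N-acyl aminimide, the carbon group passing from the acyl carbon to nitrogen as the tertiary amine leaves.

The left side is one molecule, `C[N+:2](C)(C)[N-:4][C:7](=[O:9])[c:1]1ccncc1`, neutral overall, with its two charged nitrogens directly bonded. C7 holds O9 as its carbonyl oxygen and is bonded to C1, a carbon of a six-membered pyridine ring. The ring nitrogen stands para to C1, and each carbon next to C1 in the ring bears one hydrogen. The right side is two molecules. `C[N:2](C)C` is trimethylamine, which holds N2, now uncharged. `[O:9]=[C:7]=[N:4][c:1]1ccncc1` is the isocyanate of the same pyridine ring. C1-N4 is the new bond. C1-C7 breaks, and N4-N2 breaks. C7-N4 rises to a double bond. On the right, N4 has no formal charge and has C1 and C7 as its two neighbours, and C7 has N4 and O9 as its two neighbours.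

The energies are electronic, in the gas phase; the two levels differ in how the energy is computed, not in the structures: the geometries are those of B3LYP-D3(BJ)/def2-SVP; a reaction energy is the difference between the separate, relaxed molecules of the two sides. At M06-2X/def2-TZVP this step's reaction energy is -16.1 kcal/mol; at ωB97M-V/def2-TZVP it is -15.1 kcal/mol: the reaction energy shifts by +1.0 kcal/mol. Within the class, over 33 counted steps, shifts run from +0.7 kcal/mol to +1.3 kcal/mol in eight cases of ten, with a median of +1.1 kcal/mol; among those counted, this step lies inside that span. Given a further step of the class, add 1.1 kcal/mol to its reaction energy at M06-2X/def2-TZVP to estimate the one at ωB97M-V/def2-TZVP; 0.4 kcal/mol is the margin, as far as that span reaches from the median; it is the shift's spread that the margin measures: how near either level comes to the true value is another matter. Worked on this step, -16.1 kcal/mol plus 1.1 kcal/mol makes -15.0 kcal/mol; the calculation at ωB97M-V/def2-TZVP has -15.1 kcal/mol, a gap of 0.1 kcal/mol, inside the margin; the rule aside, 1.0 kcal/mol separates the value at M06-2X/def2-TZVP from the value at ωB97M-V/def2-TZVP.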